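`FC(F)(F)[C:7]([CH:2]=[CH2:3])=[O:1].C1CO[CH:4]=[CH:8]C1`

On seeing the two structures, the forecaster thought of a ring-forming addition with four atoms from one molecule and two from the other. The forecaster reasoned that the trifluoromethyl group on C7 would pull electron density out of the enone. It reasoned that the ring oxygen next to C4 would push density into the double bond of the other molecule, so that C8 should be the end that attacks. Charge was expected to flow from C8 onto C3, and C4 was expected to be picked up by O1. With the polarisation pictured as that pronounced, the forecaster expected the two new bonds to form unevenly. The carbon-carbon contact should be the tighter one at the saddle point, and the carbon-oxygen contact should still be long. The forecaster judged that long forming bonds and a framework hardly bent out of shape should mean an early transition state. It reasoned that so good an electronic pairing would keep the climb from the complex small.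

Now the structures themselves, read as drawn. To fix the names, partner A is `[CH2:3]=[CH:2][C:7](=[O:1])C(F)(F)F`, which bears O1, C2, C3 and C7, and partner B is `[CH:8]1=[CH:4]OCCC1`, which bears C4 and C8. The whole change is `FC(F)(F)[C:7]([CH:2]=[CH2:3])=[O:1].C1CO[CH:4]=[CH:8]C1>>FC(F)(F)[C:7]1=[CH:2][CH2:3][C@H:8]2CCCO[C@H:4]2[O:1]1`. Two bonds form, C3-C8 and O1-C4, and the product `FC(F)(F)[C:7]1=[CH:2][CH2:3][C@H:8]2CCCO[C@H:4]2[O:1]1` carries a new ring of six atoms joined to the ring that partner B brought along. In the drawing C3-C2 drops to a single bond, C2-C7 rises to a double bond, C7-O1 drops to a single bond and C8-C4 drops to a single bond. The saddle point located is the exo one, with the reacting atoms in a ring of six.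

The geometry comes before any energy. For the carbon-carbon contact the optimised saddle point has a C3-C8 distance of 2.02 Å at the transition state. The forecast of 2.05 Å for C3-C8 came out 0.03 Å too long, which counts as a hit. At the other end of the new ring the same structure shows an O1-C4 distance of 2.34 Å. On that contact, the forecast of 2.75 Å for O1-C4 came out 0.41 Å too long. For scale, the finished molecule has a C3-C8 distance of 1.54 Å at the product end of the path and an O1-C4 distance of 1.44 Å.

How far have the bonds come at that point? A word on the yardstick: the bond orders are of Wiberg's kind, in the IAO basis and the charges are IAO charges, at B3LYP-D3(BJ)/def2-SVP. By that yardstick C3-C8 stands at 49% of its change in bond order at the transition state, and O1-C4 stands at 20% of its change in bond order. Over the pair, the two forming bonds have made 35% of their change in bond order on average. The motion across the saddle point belongs to a single imaginary frequency of 445i cm-1, and of the stretching of the two forming bonds in the imaginary mode, C3-C8 makes up 84%. Regarding charge, partner B has given up 0.32 e of charge at the transition state. As to where the saddle point lies on the path, the blind forecast that the transition state would be early holds: this is an early transition state.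

What is left is the height of the climb, and that needs a convention: unless something else is named, an energy here is an electronic energy with zero-point energy at ωB97M-V/def2-TZVP on geometries from B3LYP-D3(BJ)/def2-SVP in the gas phase, and a barrier is counted from the complex of the two partners. Bending the two molecules into their saddle-point shapes has a price, and the electronic distortion energy of partner A at B3LYP-D3(BJ)/def2-SVP in the gas phase, 17.8 kcal/mol, is larger than that of partner B, 9.9 kcal/mol. Against this cost stands an electronic interaction energy of -17.0 kcal/mol between the two distorted partners at the transition state at B3LYP-D3(BJ)/def2-SVP in the gas phase. From the loose pair of molecules up to the saddle point, the calculation arrives at a 22.9 kcal/mol barrier in electronic energy with zero-point energy above the complex of the two partners at ωB97M-V/def2-TZVP//B3LYP-D3(BJ)/def2-SVP in the gas phase. The blind forecast of 14.0 kcal/mol for the barrier in electronic energy with zero-point energy above the complex of the two partners at ωB97M-V/def2-TZVP//B3LYP-D3(BJ)/def2-SVP in the gas phase came out 8.9 kcal/mol too low.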